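`Cl[C:9]#[N+:4][O-:8].c1coc([C:1]#[N:7])n1>>Cl[c:9]1[n:4][o:8][c:1](-c2ncco2)[n:7]1`

`Cl[C:9]#[N+:4][O-:8].COC[C:1]#[N:7]>>COC[c:1]1[o:8][n:4][c:9](Cl)[n:7]1`

The pair shown is made of two reactions of a single class: from left to right as drawn, a 1,3-dipolar cycloaddition of a nitrile oxide to a cyano group each time.

The oxazol-2-yl member and the methoxymethyl member start from the same left-hand partner: the nitrile oxide with chlorine on C9, a triple bond from C9 to N4, and O8 on N4, where N4 carries the plus charge and O8 the minus charge. The other molecule on the left of each carries the cyano group, C1 triple-bonded to N7. On the right of each stands one neutral molecule with a ring of five atoms, running C9, N4, O8, C1, N7 and back to C9. The right-hand side has two bonds that the left-hand side lacks, C9-N7 and O8-C1. The triple bonds C9-N4 and N7-C1 are gone, and each of these atom pairs is now a ring bond. The one group that changes sits on C1. In the oxazol-2-yl member it is an oxazole ring, joined to C1 through the ring carbon between its oxygen and its nitrogen. In the methoxymethyl member it is a methylene carrying a methoxy group. On both sides of each reaction the group is bonded directly to C1, an atom whose bonds change, and on the right C1 lies between O8 and N7.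

Lower means further towards the negative; at 1.0 kcal/mol or less apart, two reaction energies are too close to call; a reaction energy is, for both members, the difference between the separate, relaxed molecules of the two sides, left-hand side subtracted from right-hand side; the same structures, those optimised in the gas phase, are used in both media; only the medium changes; the reaction energies stay electronic and at B3LYP-D3(BJ)/def2-SVP.

For the reaction energy in the gas phase the calculation returns -65.0 kcal/mol for the oxazol-2-yl member and -63.7 kcal/mol for the methoxymethyl member; the oxazol-2-yl member's reaction energy is the lower of the two, by 1.3 kcal/mol.

In a conductor-like polarizable continuum model of acetonitrile the reaction energy of the oxazol-2-yl member is -63.0 kcal/mol and that of the methoxymethyl member -59.9 kcal/mol: a difference of 3.1 kcal/mol, and the oxazol-2-yl member lies lower.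

The difference, the methoxymethyl member's reaction energy less the oxazol-2-yl member's, is what a formal exchange would cost or give: the methoxymethyl member's reaction forwards together with the oxazol-2-yl member's backwards.

The shifts from the gas phase to the conductor-like model of acetonitrile are +2.0 kcal/mol (the oxazol-2-yl member) and +3.8 kcal/mol (the methoxymethyl member): the difference goes from +1.3 kcal/mol to +3.1 kcal/mol, a change of 1.8 kcal/mol.

Within the class (60 counted pairs from 45 reactions), the median shift of a reaction energy is 3.8 kcal/mol in size, the median change of a difference 0.8 kcal/mol; eight in ten differences change by 1.1 kcal/mol or less; for the 39 pairs that can be ranked in the gas phase, the ranking in the conductor-like model of acetonitrile is the same in 35, reversed in none and too close to call in 4; that count includes this pair.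

Given a further pair from this class, take the difference in the conductor-like model of acetonitrile to be its value in the gas phase: within 1.1 kcal/mol of that value eight times out of ten; the lower member stays the lower in 35 of 39 pairs that can be ranked; the 0.8 kcal/mol of a difference compares with 3.8 kcal/mol for a reaction energy on its own: at least double; the accuracy of the continuum model is not what these counts test.

The rule, applied to this pair, misses by 1.8 kcal/mol, outside the 1.1 kcal/mol allowed; the ranking is the same both times: the oxazol-2-yl member lies lower in the gas phase and in the conductor-like model of acetonitrile.

How often such an estimate holds was counted on some computed cases of the class; for further cases it may hold less often.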